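`COc1ccc([C@H:8]([CH:4]=[CH2:2])[S:6][C:1]#[N:5])cc1>>COc1ccc(/[CH:8]=[CH:4]\[CH2:2][N:5]=[C:1]=[S:6])cc1`

`C1CCC([C@@H:8]([CH:4]=[CH2:2])[S:6][C:1]#[N:5])C1>>C1CCC(/[CH:8]=[CH:4]\[CH2:2][N:5]=[C:1]=[S:6])C1`

As drawn, from left to right, either reaction is a [3,3]-sigmatropic rearrangement of an allylic cyanate or thiocyanate to an isocyanate or isothiocyanate.

The two reactants differ in one group, the one on C8: the 4-methoxyphenyl member carries a benzene ring with a methoxy group opposite the point of attachment, and the cyclopentyl member carries a saturated carbon ring of five atoms. The rest of each molecule is the same. C8 also bears a hydrogen, an alkene unit of C4 and C2 with C2 as its methylene end, and a thiocyanate group in which S6 is joined to C1, and C1 to N5 by a triple bond. In both reactions N5-C2 forms and S6-C8 breaks. C4-C2 drops to a single bond, C8-C4 rises to a double bond and C1-S6 rises to a double bond, while N5-C1, a triple bond in the reactant, is a double bond in the product. The reacting atoms C8, C4, C2, N5, C1 and S6 form a ring of six atoms at the transition state. The changed group sits on one of these reacting atoms: C8, the carbon at which S6-C8 breaks. Each product is an allylic isothiocyanate, with N5 bonded to C2 and the changed group on C8 standing cis to C2 across C8-C4 as drawn.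

A gap is called only where it is larger than 1.0 kcal/mol; either member's barrier starts from the reactant at its lowest located minimum; no structure is optimised anew for the other kind of energy: geometries and harmonic frequencies are those of B3LYP-D3(BJ)/def2-SVP; the barriers are told at B3LYP-D3(BJ)/def2-SVP, in the gas phase, all of them; the free energies are for 298.15 K, each molecule taken as an ideal gas at 1 atm. In electronic energy the barrier is 15.2 kcal/mol for the 4-methoxyphenyl member and 17.5 kcal/mol for the cyclopentyl member: the two lie 2.3 kcal/mol apart, and the 4-methoxyphenyl member has the lower barrier. The 4-methoxyphenyl member comes to a barrier of 15.6 kcal/mol in free energy, the cyclopentyl member to one of 18.3 kcal/mol; the gap is 2.7 kcal/mol, and the lower barrier is the 4-methoxyphenyl member's. With the change of the kind of energy the 4-methoxyphenyl member's barrier moves by +0.4 kcal/mol and the cyclopentyl member's by +0.8 kcal/mol; the gap between the two, counted as the cyclopentyl member's barrier less the 4-methoxyphenyl member's, changes from +2.3 kcal/mol to +2.7 kcal/mol, by 0.4 kcal/mol. With 206 pairs of 148 reactions of this class counted, a gap moves by 0.4 kcal/mol in the median where a barrier moves by 0.6 kcal/mol (sizes alone), and by 1.1 kcal/mol or less in eight pairs of ten; where the gap is called in electronic energy, in 141 pairs, the order holds in free energy in 125, turns in none and is too close to call in 16; this pair is one of those counted. With a further pair of the class in view, take the gap in electronic energy as the estimate of the gap in free energy, usually to within 1.1 kcal/mol; the barriers themselves move somewhat further: 0.6 kcal/mol in the median against 0.4 kcal/mol, less than twice as far; none of these numbers says how accurate the harmonic treatment is. Here the gap moves by 0.4 kcal/mol and so lies within the 1.1 kcal/mol that eight of ten keep; the 4-methoxyphenyl member has the lower barrier in electronic energy and in free energy alike: the order holds.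

How often such an estimate holds was counted on some computed cases of the class; for further cases it may hold less often.

B3LYP-D3(BJ)/def2-SVP puts the electronic barriers too low: on the same geometries ωB97M-V/def2-TZVP gives 26.0 kcal/mol for the 4-methoxyphenyl member and 26.6 kcal/mol for the cyclopentyl member. By those values the two barriers are too close to rank. In free energy, by the same corrections as above, they become 26.4 kcal/mol for the 4-methoxyphenyl member and 27.4 kcal/mol for the cyclopentyl member, so there the two barriers are too close to rank.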